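`c1ccc(O[C:3]([CH:2]=[C:5]=[O:6])=[O:9])cc1.C[CH:8]=[O:4]>>C[C@@H:8]1[O:9][C:3](Oc2ccccc2)=[CH:2][C:5](=[O:6])[O:4]1`

`Fc1c(F)c(F)c([C:3]([CH:2]=[C:5]=[O:6])=[O:9])c(F)c1F.C[CH:8]=[O:4]>>C[C@@H:8]1[O:9][C:3](c2c(F)c(F)c(F)c(F)c2F)=[CH:2][C:5](=[O:6])[O:4]1`

The pair shown is made of two reactions of a single class: from left to right as drawn, a [4+2] cycloaddition of an alpha-oxoketene with a carbonyl compound to a 1,3-dioxin-4-one each time.

The phenoxy member and the pentafluorophenyl member have the same aldehyde partner, acetaldehyde, with O4 doubly bonded to C8, and the same ketene chain, in which C3 bears O9 and is joined through C2 to C5, which bears O6. Each left-hand side is thus a pair of separate molecules. Each right-hand side is one molecule with a six-membered ring. Around that ring run C8, O9, C3, C2, C5 and O4 in turn, and O4 closes back onto C8. The changes of bonding are the same in both members. The right-hand side has two bonds that the left-hand side lacks: O9-C8 is a new bond, and C5-O4 is a new bond. No pair of atoms bonded on the left-hand side is parted on the right-hand side; what is gone is double bonds. O9-C3 drops to a single bond, C2-C5 drops to a single bond, and C8-O4 drops to a single bond, while C3-C2 rises to a double bond. The one group that is changed stands on C3, on both sides of each reaction: the phenoxy group, bonded through its oxygen, in the phenoxy member, and the pentafluorophenyl group, bonded through a ring carbon, in the pentafluorophenyl member. C3 is itself an atom whose bonds change, and C5 lies two bonds from it. On the right-hand side the group stands outside the new ring, as a substituent on it.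

Reaction energies are ranked with their signs, the more negative being the lower, and not ranked at 1.0 kcal/mol or less apart; the reaction energies compared are electronic ones, for the gas phase; one definition serves both members: right-hand side less left-hand side, taken between the separate, relaxed molecules of the two sides; at neither level is a structure relaxed again: reactants and products stand as optimised at B3LYP-D3(BJ)/def2-SVP.

The phenoxy member has a reaction energy of -22.8 kcal/mol at M06-2X/def2-TZVP, the pentafluorophenyl member one of -34.4 kcal/mol; the pentafluorophenyl member's reaction energy is the lower of the two, by 11.6 kcal/mol.

At ωB97M-V/def2-TZVP the reaction energy of the phenoxy member is -21.1 kcal/mol and that of the pentafluorophenyl member -32.3 kcal/mol; the pentafluorophenyl member's reaction energy is the lower of the two, by 11.2 kcal/mol.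

The difference, the pentafluorophenyl member's reaction energy less the phenoxy member's, is what a formal exchange would cost or give: the pentafluorophenyl member's reaction forwards together with the phenoxy member's backwards.

On going from M06-2X/def2-TZVP to ωB97M-V/def2-TZVP the reaction energy of the phenoxy member shifts by +1.7 kcal/mol, the one of the pentafluorophenyl member by +2.1 kcal/mol; the difference reads -11.6 kcal/mol at M06-2X/def2-TZVP and -11.2 kcal/mol at ωB97M-V/def2-TZVP and so changes by 0.4 kcal/mol.

For this class the count runs over 824 pairs, which draw on 468 reactions: one reaction energy shifts by 1.9 kcal/mol and a pair's difference by 0.3 kcal/mol (median sizes); in eight pairs out of ten the difference changes by 0.5 kcal/mol at most; 567 pairs can be ranked at M06-2X/def2-TZVP, and at ωB97M-V/def2-TZVP the ranking is unchanged in 527, reversed in none and lost, as too close, in 40; this pair is part of that count.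

For a pair of the class that was not counted, the difference at ωB97M-V/def2-TZVP can be put equal to the one at M06-2X/def2-TZVP, a rule that is off by 0.5 kcal/mol or less eight times out of ten; in 527 of the 567 ranked pairs the lower member stays the same; the 0.3 kcal/mol of a difference compares with 1.9 kcal/mol for a reaction energy on its own: at least double; the accuracy of either level is not what these counts test.

This pair's own difference changes by 0.4 kcal/mol between the two settings, within the rule's 0.5 kcal/mol; the pentafluorophenyl member stays the lower member, at M06-2X/def2-TZVP and at ωB97M-V/def2-TZVP.

How often such an estimate holds was counted on some computed cases of the class; for further cases it may hold less often.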